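`CCC[N-:4]/[N+:5](C)=[N:3]/C.FC(F)(F)[C:1]#[CH:2]`

Five atoms make up the ring in which the bonds change: N3, N5 and N4 from one partner, C1 and C2 from the other. The step as drawn: `CCC[N-:4]/[N+:5](C)=[N:3]/C.FC(F)(F)[C:1]#[CH:2]>>CCC[N:4]1[N:5](C)[N:3](C)[C:1](C(F)(F)F)=[CH:2]1`. The step drawn here, read from left to right, is a 1,3-dipolar cycloaddition of an azimine to an alkyne.

Take the nitrogen chain of `CCC[N-:4]/[N+:5](C)=[N:3]/C` atom by atom. N4 carries the propyl group and the formal negative charge. N5, in the middle, carries a methyl group and the formal positive charge. N3 carries the other methyl group and is joined to N5 by a double bond. N3 and N4 are the two ends of the chain, and each ends up bonded to one alkyne carbon. In `[CH:2]#[C:1]C(F)(F)F` the triple bond runs between C1 and C2. C1 carries the trifluoromethyl group, and C2 carries the one hydrogen; both stay where they are. On the right of the arrow the formal charges are gone and all five atoms stand in one ring, with N5 between N3 and N4, and C1 joined to C2.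

So two bonds must form: N3-C1 ties the carbon with the trifluoromethyl group to the nitrogen with the methyl group, and N4-C2 ties the carbon with the hydrogen to the nitrogen with the propyl group. Both close the same ring, in the same step. N3-N5 drops to a single bond, and C1-C2 goes from the triple bond drawn on the left to the double bond drawn on the right. Those are the changes to follow along the path.

Energies are given in electronic energy at B3LYP-D3(BJ)/def2-SVP in the gas phase, unless something else is named, and a barrier is counted from the complex of the two partners. The bond orders are of Wiberg's kind, in the IAO basis.

The pairs of atoms to watch are N3 with C1 and N4 with C2. At 1% of the stretch of the path in which the bonds change the electronic energy at B3LYP-D3(BJ)/def2-SVP in the gas phase is 4.7 kcal/mol above the complex of the two partners, with N3-C1 at 2.64 Å (bond order 0.06), N4-C2 at 2.59 Å (0.07).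

Where does the transition state lie? The transition state lies at 43% of the stretch of the path in which the bonds change, and judged by how far the bond changes have come, the transition state is early.

How high is that point? The calculation gives a 12.2 kcal/mol barrier in electronic energy above the complex of the two partners at B3LYP-D3(BJ)/def2-SVP in the gas phase. Beside it stands a 14.0 kcal/mol barrier in electronic energy above the complex of the two partners at ωB97M-V/def2-TZVP//B3LYP-D3(BJ)/def2-SVP in the gas phase.

Do N3-C1 and N4-C2 change together or one after the other? N3-C1 reaches half of its change at 60% of the stretch of the path in which the bonds change, and N4-C2 reaches half of its change at 55% of that stretch.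

And does the path break into stages? The path runs in one stage.

N3, C1, N4 and C2 are the atoms to read once more. At 73% of the stretch of the path in which the bonds change the electronic energy at B3LYP-D3(BJ)/def2-SVP in the gas phase is 3.8 kcal/mol below the complex of the two partners, with N3-C1 at 1.85 Å (bond order 0.72), N4-C2 at 1.73 Å (0.80).

The point at 73% of that stretch is not the path's end: its energy stands 45.3 kcal/mol above the minimum at the product end of the path. The step has a -49.1 kcal/mol reaction energy in electronic energy between the minima at the two ends of the path at B3LYP-D3(BJ)/def2-SVP in the gas phase.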